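Look at the two pairs of partners as drawn. Both start from the same nitrone, `[CH2:5]=[N+:3]([O-:7])C(C)(C)C`, with a tertiary butyl group on N3, the methylene carbon C5 bonded to N3, and the oxygen O7 also on N3. The partner is a terminal alkyne, and here the pairs part ways: `[CH:8]#[C:2]C` has a methyl group on C2, `[CH:8]#[C:2]Br` has a bromine atom on C2, and C8 carries a hydrogen in both. What must happen? C5-C2 forms, O7-C8 forms, and a ring of five atoms closes, holding N3, C5, C2, C8 and O7. The group that varies sits directly on C2, an atom that takes on a new bond.

What might you say from the drawings alone? The forecaster reasoned that a methyl group would donate electron density into the triple bond and give a poorer match with a nucleophilic dipole. The forecaster reasoned that a bromine atom would lower the empty orbital of the alkyne and make C2 more electrophilic. It expected the bromo member to have the lower barrier. It reasoned that a halogen on an alkyne should not be a strong activator, and it guessed a figure for the gap.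

What follows is electronic energy at ωB97M-V/def2-TZVP on geometries from B3LYP-D3(BJ)/def2-SVP in the gas phase wherever nothing else is named, with each barrier counted from the separated molecules. On the direction of the effect, the blind forecast that the bromo member would have the lower barrier holds: the barrier in electronic energy above the separated molecules at ωB97M-V/def2-TZVP//B3LYP-D3(BJ)/def2-SVP in the gas phase for the bromo member, 12.0 kcal/mol, is lower than that for the methyl member, 16.2 kcal/mol. And the size of the gap? The blind forecast of 2.0 kcal/mol for the gap by which the bromo member would lie below the other, both barriers taken in electronic energy above the separated molecules at ωB97M-V/def2-TZVP//B3LYP-D3(BJ)/def2-SVP in the gas phase, came out 2.2 kcal/mol too small. With bromine on C2 in place of the methyl group, the barrier in electronic energy above the separated molecules at ωB97M-V/def2-TZVP//B3LYP-D3(BJ)/def2-SVP in the gas phase of the bromo member lies 4.2 kcal/mol below that of the methyl member.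

Now you can open up each transition state. By bond order is meant the Wiberg bond order in the IAO basis, by charge the IAO charge, at B3LYP-D3(BJ)/def2-SVP. Where on the path do the two stand? The transition state is early in both members. Start with C5-C2, the bond that reaches the atom carrying the group. You find lengths of 2.16 Å for C5-C2 and 2.10 Å for O7-C8 at the transition state of the methyl member, and beside them lengths of 2.18 Å for C5-C2 and 2.16 Å for O7-C8 at the transition state of the bromo member. Looking across both members, the two members are about the same in the C5-C2 distance, the charge on C5, the charge on O7 and the charge on C8, all at the transition state. What about O7-C8, which closes at the carbon next to C2? O7-C8 at the transition state of the bromo member, 2.16 Å, is longer than that bond at the transition state of the methyl member, 2.10 Å. And the atom that carries the group? The charge on C2 at the transition state of the bromo member, -0.22 e, is more negative than that at the transition state of the methyl member, -0.08 e.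

Where does the step end? The reaction energy in electronic energy between the separate, relaxed molecules of the two sides at ωB97M-V/def2-TZVP//B3LYP-D3(BJ)/def2-SVP in the gas phase for the bromo member, -54.2 kcal/mol, is lower than that for the methyl member, -47.1 kcal/mol. Finally, you can set a second pair of barriers beside the first: the barrier in electronic energy above the separated molecules at B3LYP-D3(BJ)/def2-SVP in the gas phase for the methyl member, 11.3 kcal/mol, is higher than that for the bromo member, 7.0 kcal/mol.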